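Look at the two structures with me and start where the forecaster started. The forecaster thought of a cycloaddition in which a three-atom unit adds across a triple bond. What can you read off the drawing yourself? Partner A is `[CH2:1]=[N+:6](C)[N-:4]C(C)=O`, which bears C1, N4 and N6, and partner B is `[CH:5]#[C:9]c1cccs1`, which bears C5 and C9. C1 is a methylene end on the positively charged N6, and N4 carries the negative formal charge and an acetyl group. C9 bears the thiophene ring, and C5 is the end of the alkyne that carries a hydrogen. C1-C9 forms and N4-C5 forms, so a five-membered ring closes in the product `CC(=O)N1C=C(c2cccs2)CN1C`.

Now the reasoning toward the guesses. The forecaster reasoned that the acetyl group pulls charge off N4 and that C1 would be the more willing acceptor end. It reasoned that the thiophene ring pushes density into the alkyne, with C5 expected to be the richer carbon. The forecaster judged that the pairing asked about would be other than the one this polarisation likes best, so the barrier should sit somewhat above that of the friendlier alternative. The carbon-carbon contact was expected to be the more advanced of the two, because the forecaster thought C9 could spread developing charge into its ring. The nitrogen-carbon contact was expected to trail, since the forecaster pictured the acetylated nitrogen as a reluctant donor. Both new bonds should still be long at the saddle point, in the forecaster's view. As for the place of the saddle point on the way, the forecaster concluded that it would be central.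

What does the optimised saddle point look like? Take the carbon-carbon contact to begin with: the calculation has C1-C9 at 2.41 Å at the transition state. The forecast of 2.22 Å for C1-C9 was 0.19 Å too short. And the other contact? The same structure shows N4-C5 at 2.19 Å. On this distance, the forecast of 2.48 Å for N4-C5 was 0.29 Å too long.

How far along are the bonds themselves? You need a convention here: bond orders are Wiberg bond orders in the IAO basis and charges are IAO charges, at B3LYP-D3(BJ)/def2-SVP. By that measure, C1-C9 has covered 24% of the way to its product bond order at the transition state, and N4-C5 has covered 25% of the way to its product bond order. The calculation adds that along the path C1-C9 and N4-C5 change together. Where does that put the saddle point on the way from reactants to product? The blind forecast that the transition state would be central does not hold: this is an early transition state.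

Now you are ready to ask how high the climb is. A word on the bookkeeping: unless something else is named, an energy here is an electronic energy at B3LYP-D3(BJ)/def2-TZVP on geometries from B3LYP-D3(BJ)/def2-SVP in the gas phase, and a barrier is counted from the separated molecules. The reaction as a whole comes with a reaction energy in electronic energy between the separate, relaxed molecules of the two sides at B3LYP-D3(BJ)/def2-TZVP//B3LYP-D3(BJ)/def2-SVP in the gas phase that comes to -58.4 kcal/mol. For the climb, the computed profile shows a barrier in electronic energy above the separated molecules at B3LYP-D3(BJ)/def2-TZVP//B3LYP-D3(BJ)/def2-SVP in the gas phase that comes to 11.4 kcal/mol. Regarding that height, the blind forecast of 13.5 kcal/mol for the barrier in electronic energy above the separated molecules at B3LYP-D3(BJ)/def2-TZVP//B3LYP-D3(BJ)/def2-SVP in the gas phase was 2.1 kcal/mol too high.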